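Which bonds have to be made and broken in `C1CC1[C:1]([CH:3]=[CH2:4])=[N+:9]=[N-:2]>>C1CC1[C:1]1=[CH:3][CH2:4][N:2]=[N:9]1`? C4-N2 is the one bond to be made, and none breaks as drawn.

The step drawn here, read from left to right, is a 1,5-electrocyclisation of a vinyldiazo compound to a 3H-pyrazole.

What does the reactant carry? C1 is the diazo carbon and bears a cyclopropyl group and a vinyl group, made up of C3 and the methylene end C4. N9 is the inner diazo nitrogen, with a formal positive charge, and N2 the terminal one, with a formal negative charge.

What happens along the chain? C4-C3 drops to a single bond and C3-C1 rises to a double bond. The link between C1 and N9, drawn double in the reactant, is drawn single in the product.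

What is new in the product? It has a five-membered ring of C1, C3, C4, N2 and N9, and it carries no formal charges.

Geometries from B3LYP-D3(BJ)/def2-SVP; on them electronic energies in the gas phase, barriers from the reactant at its lowest located minimum.

The barrier of this step: 29.5 kcal/mol at M06-2X/def2-TZVP; 26.1 kcal/mol at ωB97M-V/def2-TZVP; the move, -3.4 kcal/mol.

For that change the class's median is -3.4 kcal/mol over 65 steps computed alike; eight of ten lie between -3.8 kcal/mol and -3.0 kcal/mol; this step lies inside that span.

Take the barrier at M06-2X/def2-TZVP of a next step computed alike and add the median of its class; the barrier at ωB97M-V/def2-TZVP should lie within 0.4 kcal/mol of that: of the steps counted, eight of ten or more bear that out.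

Taken as it is, this step's barrier at M06-2X/def2-TZVP misses the one at ωB97M-V/def2-TZVP by 3.4 kcal/mol; adding the median gives 26.1 kcal/mol and leaves 0.0 kcal/mol: within the allowance.

This step belongs to the 65 steps counted.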